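Student: If I quote a barrier for this fragmentation, how much does the number depend on the level at which it was evaluated?

Tutor: Start with the bonds, and come to the numbers afterwards. In `C[NH:4][CH:9](N)[CH:7](N)[C:2]#N` the nitrogen N4 of the methylamino group is attached to C9, and the cyano carbon C2 is attached to the neighbouring carbon C7. The products are `N/[CH:7]=[CH:9]\N` and `C[NH:4][C:2]#N`. To get there, C9-N4 breaks and C7-C2 breaks, while N4-C2 forms as a new bond that joins the methylamino nitrogen to the cyano carbon. The bond between the two carbons that stay behind, C9-C7, rises to a double bond. Written out, the whole change is `C[NH:4][CH:9](N)[CH:7](N)[C:2]#N>>N/[CH:7]=[CH:9]\N.C[NH:4][C:2]#N`. At the saddle point the reacting atoms N4, C9, C7 and C2 form a ring of four atoms.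

Now your question needs a convention. Throughout my answer, energies are given in electronic energy at B3LYP-D3(BJ)/def2-SVP in the gas phase, unless something else is named, and a barrier is counted from the minimum at the reactant end of the path. The saddle point and the minima on both sides were optimised at that level, and every other level is a single point on those structures. That leaves several things open. What does the dispersion term do to the barrier? Which way does the barrier move at each of the other levels, and by how much?

Take the dispersion term to begin with: at B3LYP-D3(BJ)/def2-SVP, in electronic energy, the D3(BJ) dispersion term moves the barrier, counted from the minimum at the reactant end of the path, by 0.2 kcal/mol, which counts as about the same. Next comes a change of level on the same structures: going from B3LYP-D3(BJ)/def2-SVP to M06-2X/def2-TZVP//B3LYP-D3(BJ)/def2-SVP, in electronic energy in the gas phase, raises the barrier, counted from the minimum at the reactant end of the path, by 7.7 kcal/mol. For the remaining level, going from B3LYP-D3(BJ)/def2-SVP to ωB97M-V/def2-TZVP//B3LYP-D3(BJ)/def2-SVP, in electronic energy in the gas phase, raises the barrier, counted from the minimum at the reactant end of the path, by 6.5 kcal/mol.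

With the shifts in hand, we can set the barriers themselves side by side: keeping the structures of the saddle point and of the minima on both sides as B3LYP-D3(BJ)/def2-SVP gave them, the barrier in electronic energy above the minimum at the reactant end of the path in the gas phase is 50.0 kcal/mol at B3LYP-D3(BJ)/def2-SVP, 50.2 kcal/mol at B3LYP/def2-SVP, 57.7 kcal/mol at M06-2X/def2-TZVP and 56.5 kcal/mol at ωB97M-V/def2-TZVP.

The reaction energies deserve a paragraph of their own, in the same order of levels. The geometry's own level yields a reaction energy of 7.2 kcal/mol in electronic energy between the minima at the two ends of the path at B3LYP-D3(BJ)/def2-SVP in the gas phase. Leaving out the dispersion term, the calculation finds a reaction energy of 6.0 kcal/mol in electronic energy between the minima at the two ends of the path at B3LYP/def2-SVP//B3LYP-D3(BJ)/def2-SVP in the gas phase. The third level in our order has a reaction energy of 9.8 kcal/mol in electronic energy between the minima at the two ends of the path at M06-2X/def2-TZVP//B3LYP-D3(BJ)/def2-SVP in the gas phase. The fourth comes out with a reaction energy of 11.6 kcal/mol in electronic energy between the minima at the two ends of the path at ωB97M-V/def2-TZVP//B3LYP-D3(BJ)/def2-SVP in the gas phase.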